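Question: for the loss of acetic acid from `C[C:7](=[O:1])[O:2][CH2:5][CH2:3]OC=O`, which bonds change, and what barrier does each level of theory give for the one saddle point?

Answer. The new bond is H3-O1, which forms between the carbonyl oxygen of the acetate group and a hydrogen on the carbon that bears the formate group. H3-C3 breaks, and C5-O2 breaks as the acetate oxygen leaves its methylene carbon. In the drawn structures C3-C5 rises to a double bond, O2-C7 rises to a double bond, and C7-O1 drops to a single bond. The labelled reaction is `C[C:7](=[O:1])[O:2][CH2:5][CH2:3]OC=O>>C[C:7]([OH:1])=[O:2].O=CO[CH:3]=[CH2:5]`. The products are acetic acid, `C[C:7](=[O:2])[OH:1]`, and the vinyl ester `[CH2:5]=[CH:3]OC=O`. Going round the atoms that take part, one meets O1, C7, O2, C5, C3 and H3, and at the saddle point these reacting atoms form a ring of six atoms. One bond is made and two are broken in the same step.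

Two things are open. How high is the barrier of this step? How far does the number differ when other levels are applied to the same optimised structures?

The convention comes before any energy: the level is B3LYP-D3(BJ)/def2-SVP in the gas phase and the energies are given in electronic energy, unless something else is named; a barrier is counted from the reactant at its lowest located minimum. The saddle point and the minima on both sides were optimised there, and every other level is a single point on those structures. For the geometry's own level the calculation finds a barrier of 51.6 kcal/mol in electronic energy above the reactant at its lowest located minimum at B3LYP-D3(BJ)/def2-SVP in the gas phase. The two sides of the equation are separated by a 19.7 kcal/mol reaction energy in electronic energy between the separate, relaxed molecules of the two sides at B3LYP-D3(BJ)/def2-SVP in the gas phase.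

Next comes the second level by name. The climb comes out as a barrier of 51.7 kcal/mol in electronic energy above the reactant at its lowest located minimum at PBE0-D3(BJ)/def2-TZVP//B3LYP-D3(BJ)/def2-SVP in the gas phase. Set against the starting level, in electronic energy in the gas phase, the change from B3LYP-D3(BJ)/def2-SVP to PBE0-D3(BJ)/def2-TZVP//B3LYP-D3(BJ)/def2-SVP moves the barrier, counted from the reactant at its lowest located minimum, by 0.1 kcal/mol, which counts as about the same. For the products against the reactant, the same single points yield a 17.8 kcal/mol reaction energy in electronic energy between the separate, relaxed molecules of the two sides at PBE0-D3(BJ)/def2-TZVP//B3LYP-D3(BJ)/def2-SVP in the gas phase.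

The third level remains. Here the single points lead to a barrier of 54.8 kcal/mol in electronic energy above the reactant at its lowest located minimum at ωB97X-D/def2-TZVP//B3LYP-D3(BJ)/def2-SVP in the gas phase. The reactant and the products are set apart by a 16.3 kcal/mol reaction energy in electronic energy between the separate, relaxed molecules of the two sides at ωB97X-D/def2-TZVP//B3LYP-D3(BJ)/def2-SVP in the gas phase. As for the shift, in electronic energy in the gas phase, the change from B3LYP-D3(BJ)/def2-SVP to ωB97X-D/def2-TZVP//B3LYP-D3(BJ)/def2-SVP raises the barrier, counted from the reactant at its lowest located minimum, by 3.2 kcal/mol.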